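The forecaster could see the drawn structures, the bonds that change, the level, the medium and what was asked. It could see no number of the calculation. Two molecules stand on the page.

Partner A is `C[c:8]1[n:5][cH:3][cH:9][n:2][n:4]1`, which bears N2, C3, N4, N5, C8 and C9, and partner B is `[CH2:10]=[CH:6]CCC`, which bears C6 and C10. The six-membered ring of partner A runs C8, N5, C3, C9, N2, N4 and back to C8. C8 carries the methyl group, while C3 and C9 each carry a hydrogen. In partner B, C6 carries the propyl group and C10 is the methylene end. Two bonds must form, C8-C6 and C9-C10, and the drawn product is a bridged bicycle. In that product C6-C10 drops to a single bond, while N4-N2 and N5-C3 each rise to a double bond.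

How high should the barrier be? The forecaster reasoned that partner A was strongly electron-deficient. It judged that a propyl group would leave partner B only weakly nucleophilic. It expected a poor match between the two and a barrier above what a stronger nucleophile would show.

What lengths should the two forming bonds have at the transition state? The forecaster expected them to differ. It reasoned that C10 was the more nucleophilic end of partner B and that C9, bearing only hydrogen, was the more accessible electrophilic site. C9-C10 should therefore be the shorter bond. The forecaster expected C8-C6 to be the longer one, since a carbon carrying a methyl group should be a weaker electrophile.

Where on the path should the transition state stand? The forecaster reasoned that partner A would have to give up much of its ring stabilisation and that both forming bonds would still be long. It reasoned too that the shorter one would already be appreciably developed. The forecaster concluded that the transition state should be central.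

Now the calculation. The path runs in one stage. The height of the climb comes next, and barriers are counted from the separated molecules; unless something else is named they are given in electronic energy, in the gas phase, at ωB97M-V/def2-TZVP//B3LYP-D3(BJ)/def2-SVP. The barrier in electronic energy above the separated molecules in the gas phase, always with the saddle point and the minima on both sides as optimised at B3LYP-D3(BJ)/def2-SVP, comes to 16.8 kcal/mol at B3LYP-D3(BJ)/def2-SVP, 16.3 kcal/mol at M06-2X/6-31G(d), 19.9 kcal/mol at M06-2X/def2-TZVP, 22.5 kcal/mol at ωB97X-D/def2-TZVP and 20.3 kcal/mol at ωB97M-V/def2-TZVP. The blind forecast of 28.0 kcal/mol for the barrier in electronic energy above the separated molecules at ωB97M-V/def2-TZVP//B3LYP-D3(BJ)/def2-SVP in the gas phase came out 7.7 kcal/mol too high.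

What does a continuum medium do to this climb? Going from the gas phase to the SMD (solvation model based on density) continuum model of toluene at B3LYP-D3(BJ)/def2-SVP, in electronic energy, raises the barrier, counted from the separated molecules, by 1.6 kcal/mol. Going from the gas phase to the SMD (solvation model based on density) continuum model of acetonitrile at B3LYP-D3(BJ)/def2-SVP, in electronic energy, moves the barrier, counted from the separated molecules, by 0.7 kcal/mol, which counts as about the same.

Where does the step end? The two sides of the reaction are separated by a reaction energy of -18.5 kcal/mol in electronic energy between the separate, relaxed molecules of the two sides at ωB97M-V/def2-TZVP//B3LYP-D3(BJ)/def2-SVP in the gas phase.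

What does each partner pay at the saddle point? The calculation assigns 24.0 kcal/mol of electronic energy to distort partner A into its transition-state shape at B3LYP-D3(BJ)/def2-SVP in the gas phase. For the other partner it assigns 12.2 kcal/mol of electronic energy to distort partner B into its transition-state shape at B3LYP-D3(BJ)/def2-SVP in the gas phase. Against these costs stands an electronic interaction energy of -19.5 kcal/mol between the two distorted partners at the transition state at B3LYP-D3(BJ)/def2-SVP in the gas phase.

Which pair of frontier orbitals faces each other across the gap that matters for this pair of molecules? The gap from the HOMO of partner B to the LUMO of partner A at B3LYP-D3(BJ)/def2-SVP, 4.9 eV, is smaller than the gap from the HOMO of partner A to the LUMO of partner B at B3LYP-D3(BJ)/def2-SVP, 6.8 eV.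

How much charge passes between the partners? Charges are IAO charges and bond orders are Wiberg bond orders in the IAO basis, at B3LYP-D3(BJ)/def2-SVP. Partner B has given up 0.10 e of charge at the transition state, and partner A has taken up 0.10 e of charge at the transition state.

What of the forming bonds themselves? The optimised transition state has C8-C6 measuring 2.21 Å at the transition state. On this distance, the forecast of 2.45 Å for C8-C6 came out 0.24 Å too long. The second new bond shows C9-C10 measuring 2.07 Å. The forecast of 2.15 Å for C9-C10 came out 0.08 Å too long, which counts as a hit. As a yardstick, the path ends with C8-C6 measuring 1.58 Å at the product end of the path and C9-C10 measuring 1.56 Å.

How far has the whole set of bonds come? The new bonds carry a C8-C6 bond order of 0.36 at the transition state and a C9-C10 bond order of 0.44. Inside the ring of partner A the calculation has a C8-N4 bond order of 1.20, an N2-C9 bond order of 1.21 and a C8-N5 bond order of 1.23. The same ring also holds a C3-C9 bond order of 1.20, an N4-N2 bond order of 1.65 and an N5-C3 bond order of 1.62. Partner B keeps a C6-C10 bond order of 1.46. C8-C6 has made 39% of its change in bond order, and C9-C10 has made 46% of its change in bond order. On average the two forming bonds stand at 42% of their change in bond order. The blind forecast that the transition state would be central holds: the transition state is central.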